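`CCS[Si:7]C.C1CC1[SiH3:4]`

Let us start with what stands on the board. On the left is a silicon atom, Si7, with two neighbours as drawn: a methyl group and a sulfur atom, and that sulfur carries an ethyl group. The ethyl group stands on no reacting atom. Next to it is the partner, whose silicon, Si4, is bonded to a ring of three carbon atoms and carries three hydrogens, one of them named H4. Si7 bears no hydrogen as drawn. Written out, the step is `CCS[Si:7]C.C1CC1[SiH3:4]>>CCS[Si@H:7](C)[SiH2:4]C1CC1`.

The step drawn here, read from left to right, is an insertion of a silylene into the Si-H bond of a hydrosilane. The silylene in this step bears a group bonded through sulfur on its silicon.

Now we compare the two sides atom by atom. On the right, Si7 has four neighbours: the sulfur atom, the methyl group, Si4 and the former H4. Si4 has kept its ring and its other two hydrogens, and it has Si7 as a new neighbour. The Si7-Si4 bond forms. The Si7-H4 bond forms. The Si4-H4 bond breaks. That makes two bonds that form and one that breaks, and every other bond is the same on both sides. The new silicon-silicon bond joins the two partners into one molecule. Si4 goes from three hydrogens to two, and Si7 from none to one.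

Before any number, we fix our terms. The level is B3LYP-D3(BJ)/def2-SVP in the gas phase, the energies are given in electronic energy and a barrier is counted from the complex of the two partners, unless something else is named. By bond order is meant the Wiberg bond order in the IAO basis, by charge the IAO charge.

We look at Si7, Si4 and H4 and the three distances among them. At 3% of the stretch of the path in which the bonds change, the electronic energy at B3LYP-D3(BJ)/def2-SVP in the gas phase is 4.3 kcal/mol above the complex of the two partners, with Si7-Si4 at 3.05 Å (bond order 0.13), Si7-H4 at 2.08 Å (0.16), Si4-H4 at 1.51 Å (0.79).

Where does the transition state lie? The transition state lies at 66% of the stretch of the path in which the bonds change.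

How high does it stand? The calculation finds a barrier of 13.2 kcal/mol at B3LYP-D3(BJ)/def2-SVP in the gas phase, in electronic energy, above the complex of the two partners. Beside it stands a barrier of 10.9 kcal/mol at ωB97M-V/def2-TZVP//B3LYP-D3(BJ)/def2-SVP in the gas phase, in electronic energy, above the complex of the two partners.

And how far have the three changing bonds come there, is this transition state early or late? Early or late is judged here by the bond orders: on average the three forming and breaking bonds have come 55% of their way at the transition state (early under 40%, late over 60%), which makes it central; the place on the way, in per cent of the stretch, is a second measure. The path runs in one stage.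

Now we look again at H4, with its two silicon neighbours Si7 and Si4. At 98% of the stretch of the path in which the bonds change, the electronic energy at B3LYP-D3(BJ)/def2-SVP in the gas phase is 1.5 kcal/mol above the complex of the two partners, with Si7-Si4 at 2.35 Å (bond order 0.89), Si7-H4 at 1.54 Å (0.88), Si4-H4 at 2.33 Å (0.05).

The point at 98% of that stretch is not the path's end: its energy stands 33.8 kcal/mol above the minimum at the product end of the path. The calculation gives a reaction energy of -32.3 kcal/mol at B3LYP-D3(BJ)/def2-SVP in the gas phase, in electronic energy, between the minima at the two ends of the path.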